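`C[Se@@:4]([CH2:7][C:2](C(F)(F)C(F)(F)F)=[CH2:8])=[O:9]`

The question is how high the barrier of this step stands, and from what zero and at what level that height is counted. Se4 carries a methyl group and the oxygen O9 and is bonded to the methylene carbon C7. C7 is joined to C2, which bears the pentafluoroethyl group and a double bond to the methylene end C8. The step as drawn is `C[Se@@:4]([CH2:7][C:2](C(F)(F)C(F)(F)F)=[CH2:8])=[O:9]>>C[Se:4][O:9][CH2:8][C:2](C(F)(F)C(F)(F)F)=[CH2:7]`. As drawn, from left to right, this step is a [2,3]-sigmatropic rearrangement of an allylic sulfoxide or selenoxide (the Mislow-Evans type). Across the step C8-O9 forms and C7-Se4 breaks, C2-C7 rises to a double bond, C8-C2 drops to a single bond and Se4-O9 drops to a single bond. At the transition state the reacting atoms form a ring of five atoms.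

From the structures one would expect a polarized, comparatively weak selenium-oxygen bond to be traded for a strong carbon-oxygen bond. The forecaster reasoned that this trade should leave the product below the reactant. It reasoned that the pentafluoroethyl group should pull electron density out of the alkene. An electron-poor alkene should ease the attack of the oxygen on C8. The same group should slightly destabilize positive character developing at C7. The forecaster judged that these two effects would roughly offset. It reasoned that the small ring and the easily reached geometry should ease the step.

A height needs a convention: unless something else is named, an energy here is an electronic energy at ωB97M-V/def2-TZVP on geometries from B3LYP-D3(BJ)/def2-SVP in the gas phase, and a barrier is counted from the reactant at its lowest located minimum. The calculation arrives at a 14.9 kcal/mol barrier in electronic energy above the reactant at its lowest located minimum at ωB97M-V/def2-TZVP//B3LYP-D3(BJ)/def2-SVP in the gas phase. On the height of the climb, the blind forecast of 13.0 kcal/mol for the barrier in electronic energy above the reactant at its lowest located minimum at ωB97M-V/def2-TZVP//B3LYP-D3(BJ)/def2-SVP in the gas phase lies 1.9 kcal/mol under the calculated value and counts as a hit.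

The count can also start at the end of the path itself, which yields a 14.9 kcal/mol barrier in electronic energy above the minimum at the reactant end of the path at ωB97M-V/def2-TZVP//B3LYP-D3(BJ)/def2-SVP in the gas phase.

Next comes the level of theory. Keeping the structures of the saddle point and of the minima on both sides as B3LYP-D3(BJ)/def2-SVP gave them, the barrier in electronic energy above the reactant at its lowest located minimum in the gas phase is 7.2 kcal/mol at B3LYP-D3(BJ)/def2-SVP, 10.7 kcal/mol at B3LYP-D3(BJ)/def2-TZVP, 11.5 kcal/mol at M06-2X/6-31G(d), 9.4 kcal/mol at PBE0-D3(BJ)/def2-SVP and 14.9 kcal/mol at ωB97M-V/def2-TZVP. Each alternative can now be held against the level that supplied the geometries. Set against B3LYP-D3(BJ)/def2-SVP, B3LYP-D3(BJ)/def2-TZVP//B3LYP-D3(BJ)/def2-SVP raises the barrier, counted from the reactant at its lowest located minimum, by 3.5 kcal/mol, both in electronic energy in the gas phase. In the same comparison, set against B3LYP-D3(BJ)/def2-SVP, M06-2X/6-31G(d)//B3LYP-D3(BJ)/def2-SVP raises the barrier, counted from the reactant at its lowest located minimum, by 4.3 kcal/mol, both in electronic energy in the gas phase. Likewise, set against B3LYP-D3(BJ)/def2-SVP, PBE0-D3(BJ)/def2-SVP//B3LYP-D3(BJ)/def2-SVP raises the barrier, counted from the reactant at its lowest located minimum, by 2.2 kcal/mol, both in electronic energy in the gas phase.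

Where the step leads comes last. The step closes with a -12.8 kcal/mol reaction energy in electronic energy between the minima at the two ends of the path at ωB97M-V/def2-TZVP//B3LYP-D3(BJ)/def2-SVP in the gas phase. The path also shows a -17.3 kcal/mol reaction energy in electronic energy between the minima at the two ends of the path at B3LYP-D3(BJ)/def2-SVP in the gas phase. The two sides also differ by a -13.8 kcal/mol reaction energy in electronic energy between the separate, relaxed molecules of the two sides at ωB97M-V/def2-TZVP//B3LYP-D3(BJ)/def2-SVP in the gas phase. The blind forecast of -12.0 kcal/mol for the reaction energy in electronic energy between the separate, relaxed molecules of the two sides at ωB97M-V/def2-TZVP//B3LYP-D3(BJ)/def2-SVP in the gas phase lies 1.8 kcal/mol over the calculated value and counts as a hit.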